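What a forecaster had in hand here was the drawn reaction, the list of bonds that change, the level and the medium; no number of the calculation was in view. The reaction as drawn is `[H]/N=[C:4](/[CH:1]=[CH:8]\C)[CH:5](O)O>>C[CH:8]([CH:1]=[C:4]=N)[CH:5](O)O`. In the reactant C4 is the imine carbon. It carries C5, which bears two hydroxyl groups, and it carries C1, which is joined by a double bond to C8, the carbon with the methyl group. The new bond C5-C8 forms and C5-C4 breaks. C4-C1 rises to a double bond and C1-C8 drops to a single bond. In the product C1, C4 and the nitrogen form a cumulated chain. No hydrogen moves between the two ends.

From these structures the forecaster reasoned that C5 would migrate as a saturated carbon across a three-carbon frame. It judged the geometrically easy suprafacial course to be orbitally disfavoured. It reasoned that the step could escape this only by inversion at the migrating carbon or through a loose diradical-like transition state. The forecaster argued that alkyl shifts of this kind were among the most expensive pericyclic steps. It expected the two hydroxyl groups to ease partial radical or cationic character on C5 somewhat. It thought the imine nitrogen could accept spin or charge as C5-C4 lengthened. It expected these two effects to keep the barrier from being extreme. The forecaster reasoned that a cumulated product in place of a conjugated azadiene would carry a thermodynamic cost, so the step should be endothermic. It concluded that the transition state should lie late toward the product. It guessed a figure for the barrier and one distance each for C5-C4 and C5-C8.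

For the calculated values, the level is M06-2X/def2-TZVP//B3LYP-D3(BJ)/def2-SVP in the gas phase and the energies are given in electronic energy, unless something else is named; a barrier is counted from the minimum at the reactant end of the path. The saddle point between the two structures has a single imaginary frequency of 804i cm-1. Along the path the bonds change in one stage. The climb to that saddle point amounts to a 97.9 kcal/mol barrier in electronic energy above the minimum at the reactant end of the path at M06-2X/def2-TZVP//B3LYP-D3(BJ)/def2-SVP in the gas phase. The blind forecast of 50.0 kcal/mol for the barrier in electronic energy above the minimum at the reactant end of the path at M06-2X/def2-TZVP//B3LYP-D3(BJ)/def2-SVP in the gas phase lies 47.9 kcal/mol under the calculated value. Next comes a 2.9 kcal/mol reaction energy in electronic energy between the minima at the two ends of the path at M06-2X/def2-TZVP//B3LYP-D3(BJ)/def2-SVP in the gas phase.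

The geometry of the migrating carbon is the next question. The breaking bond starts from a C5-C4 distance of 1.53 Å at the reactant end of the path and reaches a C5-C4 distance of 2.23 Å at the transition state. The forecast of 2.30 Å for C5-C4 is 0.07 Å longer than the calculated value and counts as a hit. For the forming bond the optimised structures have a C5-C8 distance of 1.53 Å at the product end of the path and a C5-C8 distance of 2.44 Å at the transition state. The forecast of 2.15 Å for C5-C8 is 0.29 Å shorter than the calculated value. Side by side, C5-C4 at the transition state, 2.23 Å, is shorter than C5-C8, 2.44 Å.

For the electronic description of the saddle point, charges are IAO charges and bond orders are Wiberg bond orders in the IAO basis, at B3LYP-D3(BJ)/def2-SVP. The migrating carbon has a charge of 0.25 e on C5 at the reactant end of the path and a charge of 0.16 e on C5 at the transition state. The carbon it leaves shows a charge of 0.13 e on C4 at the reactant end of the path and a charge of 0.18 e on C4 at the transition state. The carbon it joins shows a charge of -0.10 e on C8 at the reactant end of the path and a charge of -0.03 e on C8 at the transition state. The saddle point itself carries a bond order of 0.37 for C5-C4 and a bond order of 0.32 for C5-C8. Along the frame stand a bond order of 1.50 for C4-C1 and a bond order of 1.35 for C1-C8. C5-C4 makes up 80% of the stretching of the two forming and breaking bonds in the imaginary mode, and C5-C8 makes up 20% of the stretching of the two forming and breaking bonds in the imaginary mode. C5-C4 has covered 61% of the way to its product bond order at the transition state, and C5-C8 has covered 33% of the way to its product bond order. The two forming and breaking bonds have made 47% of their change in bond order on average. As for the look of the transition state, the blind forecast that the transition state would be late does not hold: this is a central transition state.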